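I start with what is drawn. The reactant is `C=C(C)/[C:2](N)=[CH:9]/[NH2:4]`. C2 carries an amino group and an isopropenyl group. C9 sits next to it, joined to C2 by a double bond. C9 carries H9 and the amino nitrogen N4. Both ends of the reacting double bond have a nitrogen attached.

Now the product, `C=C(C)[CH:2](N)[C-:9]=[NH2+:4]`. The former H9 stands on C2. I commit to that: C2-H9 forms and C9-H9 breaks. The hydrogen moves from one carbon to its direct neighbour. C2 now has four single bonds. C9 is drawn with a negative formal charge and N4 with a positive one. In the drawing, C2-C9 drops to a single bond. N4-C9 rises to a double bond. The isopropenyl group is drawn the same on both sides.

What does the saddle point look like? The reacting atoms C2, H9 and C9 form a ring of three atoms there.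

Next I need energies, and a convention for them. In what I write from here, the level is B3LYP-D3(BJ)/def2-SVP in the gas phase and the energies are given in electronic energy, unless something else is named; a barrier is counted from the minimum at the reactant end of the path. The saddle point and both minima were optimised there, and the other levels are single points on those geometries.

My questions are these. How much does the barrier move when the level changes? Which way does each change go?

I take the shifts one level at a time. Leaving out the D3(BJ) term comes first: going from B3LYP-D3(BJ)/def2-SVP to B3LYP/def2-SVP//B3LYP-D3(BJ)/def2-SVP, in electronic energy in the gas phase, moves the barrier, counted from the minimum at the reactant end of the path, by 0.4 kcal/mol, which counts as about the same. Then the next level in line: going from B3LYP-D3(BJ)/def2-SVP to M06-2X/def2-TZVP//B3LYP-D3(BJ)/def2-SVP, in electronic energy in the gas phase, moves the barrier, counted from the minimum at the reactant end of the path, by 0.9 kcal/mol, which counts as about the same. Then the remaining one: going from B3LYP-D3(BJ)/def2-SVP to ωB97M-V/def2-TZVP//B3LYP-D3(BJ)/def2-SVP, in electronic energy in the gas phase, lowers the barrier, counted from the minimum at the reactant end of the path, by 2.7 kcal/mol.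

How high is the barrier itself at each level? The calculation gives the values in the same sequence: the barrier in electronic energy above the minimum at the reactant end of the path in the gas phase, always with the saddle point and the minima on both sides as optimised at B3LYP-D3(BJ)/def2-SVP, comes to 60.2 kcal/mol at B3LYP-D3(BJ)/def2-SVP, 59.9 kcal/mol at B3LYP/def2-SVP, 59.3 kcal/mol at M06-2X/def2-TZVP and 57.5 kcal/mol at ωB97M-V/def2-TZVP.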